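As drawn, `N[O:6][CH:3]1NO[C:1](=O)[O:2]1>>N[O:6][C:1](=O)ON[CH:3]=[O:2]` places an aminooxy group on C3 and a carbonyl oxygen on C1, with O2 bridging the two carbons. By its class are meant the steps of two public data sets, computed anew, that share its pattern of bonds formed, broken and changed in order between the same elements.

The reactant is a five-membered ring that runs from C3 through a nitrogen bearing one hydrogen, then an unlabelled oxygen, then C1 and O2, and back to C3. C3 is the only ring atom with a bond to the aminooxy group. It bears one hydrogen, O6, the ring nitrogen and O2, which makes three heteroatoms on one carbon. C1 bears no hydrogen: its three neighbours are the carbonyl oxygen outside the ring, O2 and the unlabelled ring oxygen. O6 links C3 to a terminal nitrogen with two hydrogens, and that amino group stays on O6 across the step. Neither structure has a formal charge, and both have the same atoms, so the two are isomers.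

The changes are confined to C1, O2, C3 and O6. C1-O6 is the one new bond. C1-O2 breaks and C3-O6 breaks, and C3-O2 rises to a double bond. At the saddle point these reacting atoms form a ring of four atoms. The ring nitrogen keeps its bond to C3, and the unlabelled oxygen keeps its bond to C1.

The product is an open chain. Its C1 is a carbonyl carbon that bears the aminooxy group through O6 and the oxygen attached to nitrogen, and that nitrogen now bears a formyl group, made up of C3 with its hydrogen and O2.

Electronic energies in the gas phase, barriers from the minimum at the reactant end of the path; both levels on geometries from B3LYP-D3(BJ)/def2-SVP. Between B3LYP/def2-SVP and B3LYP-D3(BJ)/def2-SVP this step's barrier moves by -1.5 kcal/mol: from 56.3 kcal/mol to 54.8 kcal/mol. Its class, 112 steps computed alike, has a median of -0.7 kcal/mol for that change, with eight of ten from -1.5 kcal/mol to -0.1 kcal/mol: this step lies at the lower edge of that span. In eight of ten or more of these steps the class's median, added to the barrier at B3LYP/def2-SVP, gave the barrier at B3LYP-D3(BJ)/def2-SVP to within 0.8 kcal/mol: on a next step of the class computed alike allow for that much. On this step itself 56.3 kcal/mol with the median added gives 55.6 kcal/mol, 0.8 kcal/mol from the 54.8 kcal/mol at B3LYP-D3(BJ)/def2-SVP: within that allowance; without the median added the miss is 1.5 kcal/mol; this step is one of the 112 steps counted.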